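I start with the drawing. `CC[C:1]#[N+:8][O-:7].COB(OC)[C:4]#[CH:5]>>CC[c:1]1[n:8][o:7][c:4](B(OC)OC)[cH:5]1` On the left, an ethyl group sits on C1. C1 is triple-bonded to N8, N8 bears the formal plus charge, and O7 on N8 bears the formal minus charge. In the other molecule, C4 and C5 share a triple bond. C4 carries a boron atom with two methoxy groups on it, and C5 carries a hydrogen.

The step drawn here, read from left to right, is a 1,3-dipolar cycloaddition of a nitrile oxide to an alkyne.

Two bonds must form: C1-C5 and O7-C4. I walk round the drawn product and count a five-membered ring: C1, N8, O7, C4, C5. The boron group stays on C4, which now stands beside O7. The ethyl group stays on C1, which stands beside N8. C5 lies between C4 and C1 and keeps its hydrogen.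

Now the calculation. The saddle point and the minima on both sides were optimised at B3LYP-D3(BJ)/def2-SVP, and every other level is a single point on those geometries. At the saddle point, the reacting atoms form a ring of five atoms. I have three questions. How high is that saddle point? How much energy does the whole step release? How far do these two numbers differ from level to level?

The setting, unless another is named: electronic energy, B3LYP-D3(BJ)/def2-SVP, the gas phase, with a barrier measured from the separated molecules. The climb to the saddle point comes out as a 5.9 kcal/mol barrier at B3LYP-D3(BJ)/def2-SVP in the gas phase, in electronic energy, above the separated molecules. For the whole step I have a -78.4 kcal/mol reaction energy at B3LYP-D3(BJ)/def2-SVP in the gas phase, in electronic energy, between the separate, relaxed molecules of the two sides.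

That is my starting point. Now I leave the geometries alone and change the level. I keep the functional and swap the basis set. The saddle point now stands at a 9.1 kcal/mol barrier at B3LYP-D3(BJ)/def2-TZVP//B3LYP-D3(BJ)/def2-SVP in the gas phase, in electronic energy, above the separated molecules. The whole step carries a -71.7 kcal/mol reaction energy at B3LYP-D3(BJ)/def2-TZVP//B3LYP-D3(BJ)/def2-SVP in the gas phase, in electronic energy, between the separate, relaxed molecules of the two sides. What is the shift in the barrier? Going from B3LYP-D3(BJ)/def2-SVP to B3LYP-D3(BJ)/def2-TZVP//B3LYP-D3(BJ)/def2-SVP, in electronic energy in the gas phase, raises the barrier, counted from the separated molecules, by 3.2 kcal/mol.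

Next comes a level with another functional and another basis set. Here the climb comes out as a 9.9 kcal/mol barrier at M06-2X/6-31G(d)//B3LYP-D3(BJ)/def2-SVP in the gas phase, in electronic energy, above the separated molecules. The step as a whole has a -84.7 kcal/mol reaction energy at M06-2X/6-31G(d)//B3LYP-D3(BJ)/def2-SVP in the gas phase, in electronic energy, between the separate, relaxed molecules of the two sides. I compute the shift for this one too. Going from B3LYP-D3(BJ)/def2-SVP to M06-2X/6-31G(d)//B3LYP-D3(BJ)/def2-SVP, in electronic energy in the gas phase, raises the barrier, counted from the separated molecules, by 4.0 kcal/mol.

Two levels remain. They share a basis set with each other and differ in functional. I take them one at a time. The saddle point now stands at an 11.2 kcal/mol barrier at ωB97M-V/def2-TZVP//B3LYP-D3(BJ)/def2-SVP in the gas phase, in electronic energy, above the separated molecules. The whole step carries a -79.9 kcal/mol reaction energy at ωB97M-V/def2-TZVP//B3LYP-D3(BJ)/def2-SVP in the gas phase, in electronic energy, between the separate, relaxed molecules of the two sides. Going from B3LYP-D3(BJ)/def2-SVP to ωB97M-V/def2-TZVP//B3LYP-D3(BJ)/def2-SVP, in electronic energy in the gas phase, raises the barrier, counted from the separated molecules, by 5.3 kcal/mol.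

One level is left, with the same questions. The climb comes out as a 13.1 kcal/mol barrier at ωB97X-D/def2-TZVP//B3LYP-D3(BJ)/def2-SVP in the gas phase, in electronic energy, above the separated molecules. For the whole step I have a -77.4 kcal/mol reaction energy at ωB97X-D/def2-TZVP//B3LYP-D3(BJ)/def2-SVP in the gas phase, in electronic energy, between the separate, relaxed molecules of the two sides. Going from B3LYP-D3(BJ)/def2-SVP to ωB97X-D/def2-TZVP//B3LYP-D3(BJ)/def2-SVP, in electronic energy in the gas phase, raises the barrier, counted from the separated molecules, by 7.2 kcal/mol.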